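In `[CH:7]#[N+:1][CH2-:5].CO/[CH:8]=[CH:6]/C#N>>CO[C@H:8]1[CH:7]=[N:1][CH2:5][C@@H:6]1C#N`, two bonds have to be made, C7-C8 and C5-C6; no bond has to be broken outright, and the carbon-carbon double bond C8-C6 drops to a single bond. As drawn, from left to right, this step is a 1,3-dipolar cycloaddition of a nitrile ylide to an alkene. The nitrile ylide `[CH:7]#[N+:1][CH2-:5]` is a chain of three heavy atoms, C7, N1 and C5. C7 carries one hydrogen and is joined to N1 by a triple bond as drawn. N1 carries no hydrogen and bears the formal positive charge, and a single bond links it to C5. C5 is a methylene end with the formal negative charge, and the two formal charges cancel over the molecule. In the alkene `CO/[CH:8]=[CH:6]/C#N`, C8 and C6 are joined by a double bond and each carries one hydrogen. C8 bears a methoxy group through its oxygen and C6 bears a cyano group, and these two groups are drawn trans across the double bond. Both groups stay outside the list of bonds that change. The pairing as drawn joins C7, the end with one hydrogen, to C8, the carbon with the methoxy group. It joins C5, the methylene end, to C6, the carbon with the cyano group. The product `CO[C@H:8]1[CH:7]=[N:1][CH2:5][C@@H:6]1C#N` holds a new five-membered ring, closed by the new bonds C7-C8 and C5-C6, with a double bond between C7 and N1 and no formal charge. C8 now bears the methoxy group and one hydrogen, C6 the cyano group and one hydrogen, and both are stereocentres. Barriers from the separated molecules, in electronic energy, in the gas phase, on geometries optimised at B3LYP-D3(BJ)/def2-SVP. 6.4 kcal/mol at M06-2X/def2-TZVP, 6.1 kcal/mol at ωB97M-V/def2-TZVP: this step's barrier moves by -0.3 kcal/mol between the two. Of its class 104 steps are computed alike: for them that move has a median of -0.2 kcal/mol, and eight of ten lie between -0.5 kcal/mol and +0.1 kcal/mol: this step lies inside that span. Between M06-2X/def2-TZVP and ωB97M-V/def2-TZVP the class's median move is small, -0.2 kcal/mol: on a next step of this class computed alike it is the allowance that counts: 0.3 kcal/mol around the barrier at M06-2X/def2-TZVP with the median added, as in eight of ten or more of these steps. For this step the sum is 6.2 kcal/mol and the barrier at ωB97M-V/def2-TZVP 6.1 kcal/mol: 0.1 kcal/mol apart, within the allowance; with nothing added the two barriers lie 0.3 kcal/mol apart; this step is itself among the 104 steps counted.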